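Bonds first. In `CC(=O)[C:9]#[N+:6][S-:1].FC(F)(F)[N:3]=[CH2:7]>>CC(=O)[C:9]1=[N:6][S:1][N:3](C(F)(F)F)[CH2:7]1` I have to make two new bonds, C9-C7 and S1-N3. C9-N6 goes from a triple bond to a double bond as drawn, and C7-N3 drops to a single bond. I follow the atoms round. C9 carries the acetyl group and joins C7, the methylene end of the other partner. N3 carries the trifluoromethyl group and joins S1. S1 stays on N6. That closes a ring of five atoms: C9, N6, S1, N3 and C7. The plus charge on N6 and the minus charge on S1 are gone in the product as drawn.

The step drawn here, read from left to right, is a 1,3-dipolar cycloaddition of a nitrile sulfide to an imine. This way round is one of two ways in which these two partners could add; calculation alone does not settle which way such partners take in an experiment.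

Now I fix my questions. How high is the barrier? How far does that number differ from level to level? What does each level give for the reaction energy?

The saddle point and the minima on both sides were optimised at B3LYP-D3(BJ)/def2-SVP. Every other level here is a single point on those structures. I take the geometry's own level as my base and count each shift against it. Unless something else is named, an energy here is an electronic energy at B3LYP-D3(BJ)/def2-SVP in the gas phase and a barrier is counted from the separated molecules. For this step the calculation gives a 3.1 kcal/mol barrier in electronic energy above the separated molecules at B3LYP-D3(BJ)/def2-SVP in the gas phase. For the whole step from partners to ring I write down a reaction energy that comes to -37.0 kcal/mol in electronic energy between the separate, relaxed molecules of the two sides at B3LYP-D3(BJ)/def2-SVP in the gas phase.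

Next, one basis set for another. I keep the same functional and go to B3LYP-D3(BJ)/def2-TZVP. Here I get a 6.2 kcal/mol barrier in electronic energy above the separated molecules at B3LYP-D3(BJ)/def2-TZVP//B3LYP-D3(BJ)/def2-SVP in the gas phase. Beside it I note a reaction energy that comes to -34.4 kcal/mol in electronic energy between the separate, relaxed molecules of the two sides at B3LYP-D3(BJ)/def2-TZVP//B3LYP-D3(BJ)/def2-SVP in the gas phase. In electronic energy in the gas phase, the change from B3LYP-D3(BJ)/def2-SVP to B3LYP-D3(BJ)/def2-TZVP//B3LYP-D3(BJ)/def2-SVP raises the barrier, counted from the separated molecules, by 3.1 kcal/mol.

Then I hold that basis set and swap the functional, which brings me to M06-2X/def2-TZVP. The saddle point now carries a 9.0 kcal/mol barrier in electronic energy above the separated molecules at M06-2X/def2-TZVP//B3LYP-D3(BJ)/def2-SVP in the gas phase. The ring comes with a reaction energy that comes to -41.9 kcal/mol in electronic energy between the separate, relaxed molecules of the two sides at M06-2X/def2-TZVP//B3LYP-D3(BJ)/def2-SVP in the gas phase. In electronic energy in the gas phase, the change from B3LYP-D3(BJ)/def2-SVP to M06-2X/def2-TZVP//B3LYP-D3(BJ)/def2-SVP raises the barrier, counted from the separated molecules, by 5.9 kcal/mol.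

One level remains, ωB97X-D/def2-SVP, and it returns to the basis set of my base level. I write down a 7.4 kcal/mol barrier in electronic energy above the separated molecules at ωB97X-D/def2-SVP//B3LYP-D3(BJ)/def2-SVP in the gas phase. Beside it goes a reaction energy that comes to -43.7 kcal/mol in electronic energy between the separate, relaxed molecules of the two sides at ωB97X-D/def2-SVP//B3LYP-D3(BJ)/def2-SVP in the gas phase. In electronic energy in the gas phase, the change from B3LYP-D3(BJ)/def2-SVP to ωB97X-D/def2-SVP//B3LYP-D3(BJ)/def2-SVP raises the barrier, counted from the separated molecules, by 4.3 kcal/mol.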